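The fluoro member: `F[C:6]1=[CH:3][CH:9]=[CH:1][C@H:5]1[SiH3:4]>>F[C@:6]1([SiH3:4])[CH:3]=[CH:9][CH:1]=[CH:5]1`

The acetoxymethyl member: `CC(=O)OC[C:6]1=[CH:3][CH:9]=[CH:1][C@@H:5]1[SiH3:4]>>CC(=O)OC[C@@:6]1([SiH3:4])[CH:3]=[CH:9][CH:1]=[CH:5]1`

As drawn, from left to right, either reaction is a [1,5]-sigmatropic shift of a silyl group around a cyclopentadiene ring.

One group separates the two structures: the substituent on C6, which is a fluorine atom in the fluoro member and a methylene carbon carrying an acetate ester through its oxygen in the acetoxymethyl member. Each reactant is a cyclopentadiene, a five-membered carbon ring with two double bonds and one saturated carbon. Going round the ring, the atoms are C6, C3, C9, C1 and C5, with the double bonds at C6-C3 and C9-C1. The saturated carbon is C5, which holds one hydrogen and the silyl group, bound through Si4. C6 stands right next to it. In both reactions, in the same step, the bond Si4-C6 forms and Si4-C5 breaks. Around the ring, C6-C3 drops to a single bond, C9-C1 drops to a single bond, C5-C1 rises to a double bond and C3-C9 rises to a double bond. The changed group sits directly on a reacting atom: C6, the carbon that gains the bond to silicon, one bond away from C5, the carbon that loses it. Each product is again a cyclopentadiene, now with C6 as its saturated carbon, holding the silyl group and the fluorine or the acetoxymethyl group. C5 is now a doubly bonded ring carbon that keeps its hydrogen.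

No structure is optimised anew for either level: the geometries are those of B3LYP-D3(BJ)/def2-SVP; every barrier below is an electronic energy in the gas phase; either member's barrier starts from the reactant at its lowest located minimum; which barrier is the lower is said only for gaps over 1.0 kcal/mol.

For the fluoro member the barrier at B3LYP-D3(BJ)/def2-SVP is 19.8 kcal/mol, for the acetoxymethyl member it is 16.6 kcal/mol: the two lie 3.2 kcal/mol apart, and the acetoxymethyl member has the lower barrier.

The barriers at B3LYP-D3(BJ)/def2-TZVP are 19.1 kcal/mol for the fluoro member and 16.5 kcal/mol for the acetoxymethyl member: the acetoxymethyl member has the lower barrier, by 2.6 kcal/mol.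

Going from B3LYP-D3(BJ)/def2-SVP to B3LYP-D3(BJ)/def2-TZVP, the barrier of the fluoro member moves by -0.7 kcal/mol, that of the acetoxymethyl member by -0.1 kcal/mol; the acetoxymethyl member's barrier less the fluoro member's makes a gap of -3.2 kcal/mol before the change and of -2.6 kcal/mol after, a move of 0.6 kcal/mol.

With 132 pairs of 107 reactions of this class counted, a barrier's move has a median size of 0.4 kcal/mol, a gap's move one of 0.3 kcal/mol, and eight of ten gaps move by no more than 0.6 kcal/mol; among the 98 pairs with a called gap at B3LYP-D3(BJ)/def2-SVP the order is the same at B3LYP-D3(BJ)/def2-TZVP for 93, the other way round for none and too close to call for 5; this pair is among those counted.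

When a further pair of the class is taken up, the gap at B3LYP-D3(BJ)/def2-SVP carries over to B3LYP-D3(BJ)/def2-TZVP as it is, within 0.6 kcal/mol in eight cases of ten; a single barrier moves further, though by less than twice as much: 0.4 kcal/mol in the median against 0.3 kcal/mol; what is counted is what the change of level does to a pair's gap, not the error of either level.

For this pair the gap's move is 0.6 kcal/mol: within the 0.6 kcal/mol that covers eight cases of ten; the order of the two holds, with the acetoxymethyl member the lower at B3LYP-D3(BJ)/def2-SVP as at B3LYP-D3(BJ)/def2-TZVP.

How often such an estimate holds was counted on some computed cases of the class; for further cases it may hold less often.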